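In `C/[N:1]=[C:3](\C)[O:2][c:8]1cccc(-c2ccoc2)c1>>C[N:1]([C:3](C)=[O:2])[c:8]1cccc(-c2ccoc2)c1` the bond that has to form is C8-N1 and the bond that has to break is C8-O2. The step drawn here, read from left to right, is a Chapman rearrangement.

The reactant is an aryl imidate, a neutral molecule with no formal charges. Its central carbon, C3, bears a methyl group, a double bond to N1 and a single bond to O2. N1 has two neighbours, C3 and the carbon of a methyl group. O2 also has two neighbours: it links C3 to C8, a carbon of the benzene ring. That ring bears one further substituent, a furan ring, in the position meta to C8. The benzene ring has six ring atoms and the furan ring has five, four carbons and one oxygen. The furan is joined to the benzene ring through one of its carbons that has no bond to the furan oxygen.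

C8 is the ring carbon that changes partners: C8-O2 breaks and C8-N1 forms. In the same step O2-C3 rises to a double bond and C3-N1 drops to a single bond. The furan ring and both methyl groups keep all their bonds, and no bond to hydrogen is touched.

What is new in the product, `C[C:3](=[O:2])[N:1](C)[c:8]1cccc(-c2ccoc2)c1`, is a tertiary amide: N1 now bears the methyl group, C3 and the aryl carbon C8, and O2 is a carbonyl oxygen bonded to C3 alone.

Both barriers are electronic energies in the gas phase, counted from the reactant at its lowest located minimum, on geometries from B3LYP-D3(BJ)/def2-SVP. From B3LYP-D3(BJ)/def2-SVP to ωB97M-V/def2-TZVP this step's barrier goes from 40.7 kcal/mol to 39.6 kcal/mol: by -1.1 kcal/mol. Of its class 102 steps are computed alike: for them that move has a median of +0.3 kcal/mol, and eight of ten lie between -0.8 kcal/mol and +1.2 kcal/mol: this step lies under the lower end of that span. Between B3LYP-D3(BJ)/def2-SVP and ωB97M-V/def2-TZVP the class's median move is small, +0.3 kcal/mol: on a next step of this class computed alike it is the allowance that counts: 1.1 kcal/mol around the barrier at B3LYP-D3(BJ)/def2-SVP with the median added, as in eight of ten or more of these steps. Tried on this step: 41.0 kcal/mol expected, 39.6 kcal/mol found at ωB97M-V/def2-TZVP: off by 1.4 kcal/mol, outside the allowance.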